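The ring of atoms in which the bonds change is drawn on the product side of `CC[C:9](C(=O)OC)=[N+:1]=[N-:2].c1cc([C:4]#[CH:3])ccn1>>CC[C@:9]1(C(=O)OC)[N:1]=[N:2][CH:3]=[C:4]1c1ccncc1`. The step drawn here, read from left to right, is a 1,3-dipolar cycloaddition of a diazo compound to an alkyne. Two molecules stand on the left. One is a diazo ester: the diazo carbon C9 bears an ethyl group and a methyl ester group, and it is double-bonded to N1, which in turn is double-bonded to the terminal nitrogen N2. N1 carries a formal positive charge and N2 a formal negative charge. The other molecule is an alkyne on a pyridine ring: C4 is attached to the ring carbon opposite the ring nitrogen, and C3 is the terminal alkyne carbon, with one hydrogen. One molecule stands on the right, with a five-membered ring made up of C9, N1, N2, C3 and C4. Two bonds are new there. C9-C4 forms between the diazo carbon and the internal alkyne carbon, and N2-C3 forms between the terminal nitrogen and the terminal alkyne carbon. No bond is drawn as broken outright. C9-N1 drops to a single bond, and C4-C3, a triple bond on the left, is a double bond on the right. The product carries no formal charges. C9 is now a stereocentre with one configuration drawn, its four substituents being the ethyl group, the ester group, N1 and C4. The pyridine ring stands on C4, and the hydrogen stands on C3. A single level serves throughout, B3LYP-D3(BJ)/def2-SVP in the gas phase, for geometries and harmonic frequencies too; each reaction energy is the difference between the separate, relaxed molecules of the two sides: what the product side has, less what the reactant side has; the class is one in which two molecules become one; free energies are for ideal gases at 298.15 K, each species at 1 atm. In electronic energy the reaction energy is -47.7 kcal/mol, in free energy -30.0 kcal/mol: this step's correction comes to +17.7 kcal/mol. +14.5 kcal/mol is the entropy term by itself: two freely moving molecules have become one, which trades translation and rotation for vibration; beside the entropy term stands +3.2 kcal/mol of zero-point energy and thermal enthalpy. Across all classes, over 22,021 computed steps in which two molecules become one (none larger than 28 non-hydrogen atoms), the median correction is +18.1 kcal/mol, four in five from +16.1 kcal/mol to +19.7 kcal/mol; for a step whose class is not counted, that gives: electronic reaction energy plus 18.1 kcal/mol, margin 2.0 kcal/mol. That count is mostly of cycloadditions, though, and a whole class of any kind can lie outside its margin, often at about 15 kcal/mol. In this class by itself 479 steps are counted: a median correction of +17.6 kcal/mol, with four in five from +15.8 kcal/mol to +19.3 kcal/mol; this step's own correction lies inside that range. Knowing the class sharpens the estimate: add 17.6 kcal/mol to the electronic reaction energy of a further step to reach the one in free energy, margin 1.8 kcal/mol, that range's farthest reach from its median; both margins are on the correction between the two kinds of energy, neither on the level's own error. On this step, by the count of molecules alone, -47.7 kcal/mol plus 18.1 kcal/mol gives -29.6 kcal/mol, 0.4 kcal/mol from the computed -30.0 kcal/mol: inside the count's margin of 2.0 kcal/mol. The class's rule on this step: -47.7 kcal/mol plus 17.6 kcal/mol gives -30.1 kcal/mol, 0.1 kcal/mol from the computed -30.0 kcal/mol, inside the class's margin of 1.8 kcal/mol; on this step the class's rule is the closer of the two.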